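The forecaster saw the two drawn reactants, the drawn product and the list of bonds that change. It saw no length, no energy and no charge from any calculation.

What do the structures show? The whole step is `[CH:4]#[N+:3][CH2-:1].C=CC(=O)[CH:5]=[CH2:7]>>C=CC(=O)[C@H:5]1[CH:4]=[N:3][CH2:1][CH2:7]1`. As for the names, partner A is `[CH:4]#[N+:3][CH2-:1]`, which bears C1, N3 and C4, and partner B is `C=CC(=O)[CH:5]=[CH2:7]`, which bears C5 and C7. In partner A a formally negative methylene carbon, C1, is joined to a formally positive nitrogen, N3, which is drawn with a triple bond to C4. Partner B is a ketone with a vinyl group on each side of its carbonyl group, and only one of these, C5 and C7, takes part. C5 is the carbon joined to the carbonyl carbon and C7 is the methylene end. C4-C5 forms and C1-C7 forms, so a five-membered ring closes in `C=CC(=O)[C@H]1C=NCC1`. The second vinyl group and the carbonyl group are drawn unchanged on both sides.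

Which of the new bonds did the forecaster picture as the tighter one? The forecaster reasoned that the carbonyl group would make C7 the electron-seeking end of the reacting double bond. It reasoned that the filled orbital of partner A should be concentrated on C1 (probably a mistake, since in this nitrile ylide that orbital is usually taken to be larger on C4) and should donate into the empty orbital of partner B at C7. C1-C7 was therefore expected to be the shorter contact at the transition state, and C4-C5 was expected to stay long.

How high a barrier did that suggest? The forecaster judged that the orbitals of the two partners should suit each other well and that nothing should stand in the way at either end. A small positive barrier was expected on this reasoning. The forecaster concluded that the transition state should lie early, since it expected a low barrier and two long contacts.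

Now the optimised saddle point, which has the ketone's carbonyl group s-cis to the reacting double bond. On the side of the methylene carbon of partner A it has C1-C7 at 2.36 Å at the transition state. For this contact, the forecast of 2.20 Å for C1-C7 came out 0.16 Å too short.

The other contact joins C4 to the carbon next to the carbonyl group. The same geometry shows C4-C5 at 2.55 Å. The forecast of 2.80 Å for C4-C5 came out 0.25 Å too long.

How far have the bonds come at that point? A word on the yardstick: the charges are IAO charges and the bond orders are of Wiberg's kind, in the IAO basis, at B3LYP-D3(BJ)/def2-SVP. By this yardstick C1-C7 has made 27% of its change in bond order at the transition state, and C4-C5 has made 16% of its change in bond order. Over both of them, the two forming bonds have made 21% of their change in bond order on average. On the place of the saddle point along the path: the blind forecast that the transition state would be early holds: this is an early transition state.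

What does it cost to get there? The convention comes before any energy: barriers are counted from the separated molecules; unless something else is named they are given in electronic energy, in the gas phase, at ωB97M-V/def2-TZVP//B3LYP-D3(BJ)/def2-SVP. For the cycloaddition of partner A and partner B the calculation finds a barrier in electronic energy above the separated molecules at ωB97M-V/def2-TZVP//B3LYP-D3(BJ)/def2-SVP in the gas phase that comes to -0.2 kcal/mol. Set against that number, the blind forecast of 6.0 kcal/mol for the barrier in electronic energy above the separated molecules at ωB97M-V/def2-TZVP//B3LYP-D3(BJ)/def2-SVP in the gas phase came out 6.2 kcal/mol too high.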